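Look at what sits on the reacting atoms in the drawing, `[F:5][C:4][F:7].CC[C:3]#[C:6]c1ccc(F)cc1>>CC[C:3]1=[C:6](c2ccc(F)cc2)[C@@:4]1([F:5])[F:7]`. C4 carries two fluorines, F5 and F7, and in the carbene `[F:5][C:4][F:7]` those two atoms are all it is bonded to: it has no hydrogen and no carbon on it. The alkyne `CC[C:3]#[C:6]c1ccc(F)cc1` has its triple bond between C3 and C6, and neither end of that bond carries a hydrogen. C3 bears an ethyl group, attached through its methylene end. C6 bears a phenyl ring, and that ring has a fluorine of its own at the para position. The two ends of the triple bond therefore carry different groups, an alkyl group on C3 and an aryl group on C6. The product `CC[C:3]1=[C:6](c2ccc(F)cc2)[C@@:4]1([F:5])[F:7]` holds every atom of the two starting molecules. As drawn, from left to right, this step is an addition of a singlet carbene to an alkyne (a cyclopropene forms).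

Now the bookkeeping, as a chemist does it when drawing the arrows. Two bonds have to be made, and both start from C4. C4-C3 forms at the end of the alkyne that bears the ethyl group. C4-C6 forms at the end that bears the aryl group. Nothing is drawn as breaking. The link between C3 and C6 stays in place, drawn triple in the alkyne and double in the product.

Then count what each atom holds in the product. C4 has four neighbours: F5, F7, C3 and C6. C3 has the ethyl group, C4 and its double bond to C6. C6 has the aryl group, C4 and that same double bond. The product contains one new ring, and that ring has three members, all of them carbon. The ethyl group stays on C3, the aryl group stays on C6, and the two fluorines stay on C4. The fluorine on the phenyl ring belongs to neither of the two new bonds. Two molecules have become one.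

A path was traced from the saddle point down to both of its ends. What remains to ask is where on that path the saddle point of this step lies, and where that place stands among steps of its own class.

Energies are electronic, at B3LYP-D3(BJ)/def2-SVP in the gas phase, counted from the complex of the two partners; how far a bond has come means the share made of its change in Wiberg bond order between the path's two ends. 6.8 kcal/mol is the barrier, -51.4 kcal/mol the reaction energy. The saddle point has C4-C3 at 2.48 Å (bond order 0.29) and C4-C6 at 2.02 Å (bond order 0.37). There the two forming bonds have come 31% of their way on the mean; in its class, 207 steps computed alike, the median is 27% and eight of ten lie between 20% and 36%: this step lies inside that span. Halved at the median of their reaction energies, -55.8 kcal/mol, these steps show a median of 25% at the saddle points of the more downhill half and of 32% in the other half: in this class the bonds have come less far at the saddle points of the more downhill steps; this step is of the less downhill half. The 167 classes computed alike, cut in three by their median reaction energies: in the most downhill third (-107.9 kcal/mol to -35.0 kcal/mol) the classes' saddle points lie at a median of 26%, in the middle third at 39%, in the third at the uphill end (-7.8 kcal/mol to +38.4 kcal/mol) at 51%; this step's class, at -55.8 kcal/mol, is of the first third; for related steps textbooks know this direction, the more downhill the earlier the saddle point, as the Hammond postulate. Within 9 points of the median of this step's class: there lie eight of ten or more of its steps, and so much a next step of the class has to allow for; less far the more downhill that next step is.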